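A: Start with the bonds. In `C[C:5](=O)[CH:2](O)[CH:4](N)[OH:6]` the hydroxyl oxygen O6 sits on C4, and the acetyl carbon C5 sits on C2. C5-O6 forms. C2-C5 breaks and C4-O6 breaks. C2-C4 rises to a double bond.

B: And what leaves?

A: Two fragments: `N/[CH:4]=[CH:2]/O`, which keeps the amino group on C4 and the hydroxyl group on C2, and `C[C:5](=O)[OH:6]`, in which C5 now carries O6.

B: Count the reacting atoms for me.

A: C2, C4, O6 and C5. At the saddle point they form a ring of four atoms.

B: Where do the geometries come from?

A: The saddle point and the minima on both sides of it were optimised at B3LYP-D3(BJ)/def2-SVP in the gas phase. The other levels are single points on those geometries.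

B: Then my questions are these. How high is the barrier at the geometry's own level? What does each of the other levels give for it, and for the reaction energy? And how far does the barrier move from one level to the next?

A: The convention comes before any energy: what follows is electronic energy at B3LYP-D3(BJ)/def2-SVP in the gas phase wherever nothing else is named, with each barrier counted from the minimum at the reactant end of the path.

B: Go on with the barriers.

A: The calculation gives this: on the geometries optimised at B3LYP-D3(BJ)/def2-SVP, the saddle point's and those of the minima on both sides, the barrier in electronic energy above the minimum at the reactant end of the path in the gas phase comes to 39.1 kcal/mol at B3LYP-D3(BJ)/def2-SVP, 39.2 kcal/mol at B3LYP/def2-SVP and 41.6 kcal/mol at ωB97M-V/def2-TZVP.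

B: Now the reaction energies, in the same order of levels.

A: For the geometry's own level the calculation gives a reaction energy in electronic energy between the minima at the two ends of the path at B3LYP-D3(BJ)/def2-SVP in the gas phase that comes to -3.5 kcal/mol.

B: And with the dispersion term left off?

A: There the calculation gives a reaction energy in electronic energy between the minima at the two ends of the path at B3LYP/def2-SVP//B3LYP-D3(BJ)/def2-SVP in the gas phase that comes to -6.8 kcal/mol.

B: The third level?

A: It gives a reaction energy in electronic energy between the minima at the two ends of the path at ωB97M-V/def2-TZVP//B3LYP-D3(BJ)/def2-SVP in the gas phase that comes to 1.7 kcal/mol.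

B: That leaves the shifts of the barrier against the geometry's own level.

A: According to the calculation, going from B3LYP-D3(BJ)/def2-SVP to B3LYP/def2-SVP//B3LYP-D3(BJ)/def2-SVP, in electronic energy in the gas phase, moves the barrier, counted from the minimum at the reactant end of the path, by 0.1 kcal/mol, which counts as about the same.

B: And the remaining one?

A: According to the calculation, going from B3LYP-D3(BJ)/def2-SVP to ωB97M-V/def2-TZVP//B3LYP-D3(BJ)/def2-SVP, in electronic energy in the gas phase, raises the barrier, counted from the minimum at the reactant end of the path, by 2.5 kcal/mol.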